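The partners are `Br[C:9]#[N+:5][O-:7]` and `C[C:4](C)=[CH2:8]`. On the nitrile oxide side, C9 carries a bromine atom and a triple bond to N5, and N5 bears a formal plus charge and holds O7, which bears a formal minus charge. On the alkene side, C4 carries two methyl groups, C8 is a plain methylene end, and a double bond joins the two. So one partner offers a three-atom chain with O7 and C9 at its ends, and the other offers a two-atom unit with C4 and C8 at its ends.

The product as drawn is `C[C:4]1(C)[O:7][N:5]=[C:9](Br)[CH2:8]1`. Which end meets which? Reading the product, C9 is bonded to C8 and O7 is bonded to C4, so the oxygen end of the chain lands on the carbon with the two methyl groups, and the carbon end with its bromine lands on the methylene. Nothing leaves: every atom of both partners is still there in the product, and the arrow shows no byproduct. The formal charges on N5 and O7 are gone from the drawing. The product holds a ring of five atoms, running O7, N5, C9, C8, C4 and back to O7.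

At the saddle point the reacting atoms form a ring of five atoms. How high is the barrier to reach it?

No structure was relaxed in a solvent: each number there rests on single points at the gas-phase geometries and is set against the gas phase; energies are electronic, at B3LYP-D3(BJ)/def2-SVP, the barrier counted from the complex of the two partners; 0.5 kcal/mol or less counts as about the same. The calculation gives this step a barrier of 10.9 kcal/mol in the gas phase. The bromine stays on C9 on both sides of the arrow. Acetonitrile raises the barrier by 0.8 kcal/mol in the conductor-like model and lowers it by 0.1 kcal/mol in SMD: the second counts as about the same as in the gas phase. Toluene raises the barrier by 0.4 kcal/mol in the conductor-like model and leaves it unchanged to the tenth of a kcal/mol in SMD: both count as about the same as in the gas phase. C4 keeps both its methyl groups in the product. Acetonitrile and toluene leave the barrier about where the other does, 0.4 kcal/mol apart, both in the conductor-like model. N5 stands between O7 and C9 on both sides of the arrow. The charges are IAO charges. The labelled atoms are C9, N5 and O7 of the nitrile oxide and C4 and C8 of the alkene: C9-C8 and O7-C4 form, C9-N5 drops to a double bond, and C8-C4 drops to a single bond. At the transition state the labelled atoms bear 0.15 e less charge, signs aside, than at the reactant end of the path. In every 100 steps computed alike whose labelled atoms bear over 0.10 e less charge, signs aside, at the transition state, acetonitrile in the conductor-like model lowers the barrier in 31, raises it in 31 and leaves it about the same in 38: this step belongs to the 31 with the higher barrier; in SMD acetonitrile leaves this step's barrier about the same.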